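All the forecaster had to go on were the structures, the bonds that change, the level, the medium and the question put to it; it saw no number from the calculation. The step on the page is `CS[c:3]1o[cH:2][cH:8][cH:1]1.Fc1cc(F)cc([CH:7]=[O:6])c1>>CS[C@@:3]12O[C@@H:2]([CH:8]=[CH:1]1)[O:6][C@@H:7]2c1cc(F)cc(F)c1`. The step drawn here, read from left to right, is a hetero-Diels-Alder reaction of a diene with a heterodienophile. Partner A is `CS[c:3]1[cH:1][cH:8][cH:2]o1`, which bears C1, C2, C3 and C8, and partner B is `[O:6]=[CH:7]c1cc(F)cc(F)c1`, which bears O6 and C7.

Partner A is a furan ring, and C3 and C2 are the two carbons joined to its oxygen. C3 bears the methylthio group and C2 bears only a hydrogen. C1 is bonded to C3, C8 is bonded to C2, and C1 and C8 are bonded to each other. Partner B is an aldehyde: C7 is double-bonded to O6 and joined to a benzene ring with two fluorines. Two bonds form, C3-C7 and C2-O6. C7-O6 drops to a single bond, C3-C1 and C8-C2 each drop to a single bond, and C1-C8 rises to a double bond. The furan oxygen stays on C2 and C3 and ends up as a one-atom bridge.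

The forecaster reasoned that the furan ring would have to give up its special stabilisation. It reasoned that a carbonyl pi bond would be a poor partner. Even with the two fluorines on the benzene ring, the barrier should stay high. The forecaster mistakenly thought that the methylthio group and the ring oxygen would make C3 the most nucleophilic carbon of the furan; in fact that is C2, at the far end of the diene. It expected C7 to be the electrophilic end of the carbonyl. C3-C7 should therefore be short at the transition state. C2-O6 should be clearly longer, since in the forecaster's mistaken view it would pair the softer oxygen with the less activated ring carbon; in fact a carbonyl oxygen is hard, and C2 is the more activated carbon. The forecaster reasoned that the adduct would sacrifice the ring stabilisation and a strong carbonyl bond, so that the reaction would not run strongly downhill. The forecaster concluded that the transition state would be central.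

Now the calculation. The path taken here is the exo one, and the reacting atoms form a ring of six atoms. The path has a single stage.

Start with the new carbon-carbon bond. The path ends with C3-C7 measuring 1.60 Å at the product end of the path. The saddle point has C3-C7 measuring 2.04 Å at the transition state, and the forecast of 2.02 Å for C3-C7 is 0.02 Å shorter than the calculated value and counts as a hit.

The carbon-oxygen bond comes next, and the path ends with C2-O6 measuring 1.44 Å at the product end of the path. The same saddle point has C2-O6 measuring 1.80 Å at the transition state. The forecast of 2.30 Å for C2-O6 is 0.50 Å longer than the calculated value.

How far have the bonds come at that point? By bond order is meant the Wiberg bond order in the IAO basis, by charge the IAO charge, at B3LYP-D3(BJ)/def2-SVP. The optimised structure carries a bond order of 0.49 for C3-C7 at the transition state and a bond order of 0.51 for C2-O6. The old carbonyl shows a bond order of 1.28 for C7-O6. Around the furan ring the structure has a bond order of 1.66 for C1-C8, a bond order of 1.17 for C3-C1 and a bond order of 1.17 for C8-C2. C3-C7 has made 54% of its change in bond order, and C2-O6 has made 56% of its change in bond order. On average the two forming bonds stand at 55% of their change in bond order. The blind forecast that the transition state would be central holds: the transition state is central.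

Charge is the next thing to read. Partner A has given up 0.30 e of charge at the transition state, and partner B has taken up 0.30 e of charge at the transition state. Ring carbon C2 has 0.01 e on C2 at the reactant end of the path, and then 0.20 e on C2 at the transition state. Carbonyl carbon C7 has 0.25 e on C7 at the reactant end of the path, and then 0.09 e on C7 at the transition state. On the orbital side, the gap from the HOMO of partner A to the LUMO of partner B at B3LYP-D3(BJ)/def2-SVP, 3.6 eV, is smaller than the gap from the HOMO of partner B to the LUMO of partner A at B3LYP-D3(BJ)/def2-SVP, 7.2 eV.

That leaves the energies. What follows is electronic energy at ωB97M-V/def2-TZVP on geometries from B3LYP-D3(BJ)/def2-SVP in the gas phase, with each barrier counted from the separated molecules, wherever nothing else is named. The calculation puts a 2.3 kcal/mol reaction energy in electronic energy between the separate, relaxed molecules of the two sides at ωB97M-V/def2-TZVP//B3LYP-D3(BJ)/def2-SVP in the gas phase on the step. As for the cost of bending the two partners into shape, the electronic distortion energy of partner B at B3LYP-D3(BJ)/def2-SVP in the gas phase, 17.0 kcal/mol, is smaller than that of partner A, 34.2 kcal/mol. The 34.2 kcal/mol of electronic energy to distort partner A, the 17.0 kcal/mol of electronic energy to distort partner B and the electronic interaction energy of -28.5 kcal/mol between them add up to the barrier of 22.7 kcal/mol in electronic energy above the separated molecules at B3LYP-D3(BJ)/def2-SVP in the gas phase.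

Last comes the height of the barrier. The barrier in electronic energy above the separated molecules in the gas phase, always with the saddle point and the minima on both sides as optimised at B3LYP-D3(BJ)/def2-SVP, comes to 22.7 kcal/mol at B3LYP-D3(BJ)/def2-SVP, 27.1 kcal/mol at B3LYP-D3(BJ)/def2-TZVP, 22.3 kcal/mol at M06-2X/6-311+G(d,p), 18.6 kcal/mol at PBE0-D3(BJ)/def2-SVP and 24.4 kcal/mol at ωB97M-V/def2-TZVP. The blind forecast of 28.0 kcal/mol for the barrier in electronic energy above the separated molecules at ωB97M-V/def2-TZVP//B3LYP-D3(BJ)/def2-SVP in the gas phase lies 3.6 kcal/mol over the calculated value.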